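`COC/[CH:8]=[CH:4]/[CH:2]=[CH2:6].FC(F)C[CH:1]=[O:5]`

Both reactions start from the same diene, `COC/[CH:8]=[CH:4]/[CH:2]=[CH2:6]`, and in both an aldehyde adds across the two ends of that diene through its carbon C1 and its oxygen O5. The difluoromethyl member, drawn in full, is `COC/[CH:8]=[CH:4]/[CH:2]=[CH2:6].FC(F)C[CH:1]=[O:5]>>COC[C@H:8]1[CH:4]=[CH:2][CH2:6][O:5][C@H:1]1CC(F)F`. C8 binds C1 and C6 binds O5, so two bonds form and a six-membered ring closes. C4-C2 rises to a double bond, while C8-C4, C2-C6 and C1-O5 each drop to a single bond.

One thing differs: the group on the methylene carbon attached to C1. The two aldehydes are `FC(F)C[CH:1]=[O:5]` and `c1coc(C[CH:1]=[O:5])n1`, one with a difluoromethyl group and one with an oxazol-2-yl group. This group stands on no atom that gains a bond but on a neighbour of one, as the methylene carbon lies between it and C1. What does the change do to the barrier, and which bond at the transition state differs between the members?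

The barrier comes first. Unless the sentence names something else, read every energy as electronic energy at ωB97M-V/def2-TZVP on geometries from B3LYP-D3(BJ)/def2-SVP in the gas phase and every barrier as measured from the separated molecules. In the calculation, from the difluoromethyl member to the oxazol-2-yl member the barrier in electronic energy above the separated molecules at ωB97M-V/def2-TZVP//B3LYP-D3(BJ)/def2-SVP in the gas phase goes down by 1.6 kcal/mol, from 22.7 kcal/mol to 21.1 kcal/mol. A second reading comes from the geometry calculation itself: the barrier in electronic energy above the separated molecules at B3LYP-D3(BJ)/def2-SVP in the gas phase for the oxazol-2-yl member, 14.9 kcal/mol, is lower than that for the difluoromethyl member, 17.0 kcal/mol.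

What do the two transition states look like? By bond order is meant the Wiberg bond order in the IAO basis, by charge the IAO charge, at B3LYP-D3(BJ)/def2-SVP. In each member the reacting atoms form a ring of six atoms with an endo shape, and the transition state is central in both members.

The methylene carbon that carries the varied group is attached to C1. How long is the new bond at C1, C8-C1, and what charges sit on the reacting atoms? The two members are about the same in the C8-C1 distance, the charge on C8, the charge on C6, the charge on C1 and the charge on O5, all at the transition state.

The other new bond, C6-O5, closes on the aldehyde oxygen. What does it measure in each member? C6-O5 at the transition state of the difluoromethyl member, 2.02 Å, is longer than that bond at the transition state of the oxazol-2-yl member, 1.96 Å.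

Where does the step end? Once the ring has closed, the reaction energy in electronic energy between the separate, relaxed molecules of the two sides at ωB97M-V/def2-TZVP//B3LYP-D3(BJ)/def2-SVP in the gas phase for the oxazol-2-yl member, -30.5 kcal/mol, is lower than that for the difluoromethyl member, -27.2 kcal/mol.

Does the barrier go along with the C6-O5 distance at the transition state in this pair? In this pair the lower barrier in electronic energy above the separated molecules at ωB97M-V/def2-TZVP//B3LYP-D3(BJ)/def2-SVP in the gas phase goes with the shorter C6-O5 distance at the transition state.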